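`COC(=O)[C:4](/[CH:9]=[N:6]/c1ccccc1F)=[N+:8]=[N-:3]`

Which bonds have to be made and broken? Start with N6-N3, the one new bond, and keep C9-C4 and N6-C9 in view as you read the drawing: `COC(=O)[C:4](/[CH:9]=[N:6]/c1ccccc1F)=[N+:8]=[N-:3]>>COC(=O)[c:4]1[cH:9][n:6](-c2ccccc2F)[n:3][n:8]1`.

The step drawn here, read from left to right, is a ring closure of an alpha-diazoimine to a 1,2,3-triazole.

Take the left side. You have a methyl ester whose carbonyl carbon is bonded to C4, and C4 is the carbon of a diazo group: it is double-bonded to N8, and N8 is double-bonded to the terminal nitrogen N3, with a formal plus charge on N8 and a formal minus charge on N3. C4 has one further bond, a single one to C9. C9 carries one hydrogen and is double-bonded to N6, the imine nitrogen, and N6 bears an ortho-fluorophenyl ring.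

What stands on the right? A neutral triazole, a five-membered ring running C4, C9, N6, N3, N8 and back to C4, with no formal charges left. What is new? N6-N3 forms, joining the terminal nitrogen of the diazo group to the imine nitrogen, and this closes the ring. What is gone? No atom loses a partner: the step as drawn breaks no bond outright.

Now write the ring with localised double bonds. N6-C9 and C4-N8 each drop to a single bond, and C9-C4 rises to a double bond. In the product N6 has three neighbours: C9, N3 and the ring carbon of the fluorophenyl group. N3 has two, N6 and N8. The ester group stands on the ring carbon C4, next to N8, and the one ring hydrogen stands on C9.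

Reaction energies are differences between the reactant and the product, each at its lowest located minimum; electronic energies in the gas phase are used throughout; both levels are run on one set of geometries, from B3LYP-D3(BJ)/def2-SVP.

This step's reaction energy is -13.3 kcal/mol at B3LYP-D3(BJ)/def2-SVP and -18.2 kcal/mol at ωB97M-V/def2-TZVP: a shift of -4.9 kcal/mol.

For this class (92 counted steps), shifts run from -5.7 kcal/mol to -3.9 kcal/mol in eight cases of ten, with a median of -4.5 kcal/mol; among those counted, this step lies inside that span.

With a further step of this class in hand, take 4.5 kcal/mol off its reaction energy at B3LYP-D3(BJ)/def2-SVP to estimate the one at ωB97M-V/def2-TZVP, give or take 1.2 kcal/mol, as far as that span reaches from the median; the margin is on the shift between the two levels alone, not on how accurate either level is.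

Worked on this step, -13.3 kcal/mol less 4.5 kcal/mol makes -17.8 kcal/mol, against -18.2 kcal/mol at ωB97M-V/def2-TZVP, 0.4 kcal/mol away, inside the margin.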